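The bonds to be made are read off the drawn step `CS(=O)(=O)[N:2]=[N+:5]=[N-:4].C[C:6]#[C:3]c1ccco1>>CS(=O)(=O)[n:2]1[n:5][n:4][c:6](C)[c:3]1-c1ccco1`: N2-C3 and N4-C6 form. N2 is the azide nitrogen that bears the methanesulfonyl group, N4 is the terminal nitrogen, and N5 stands between them. In the other molecule, C3 carries the furan ring and C6 carries the methyl group. Nothing is drawn as breaking: N5 stays joined to N4, and C3 stays joined to C6. The chain of three nitrogens is tied to the two carbons at both ends, so a five-membered ring closes, with the sulfonyl group on one nitrogen and the furan ring and the methyl group on the two carbons. The step drawn here, read from left to right, is a 1,3-dipolar cycloaddition of an azide to an alkyne.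

How high is the barrier of this step? From which starting point is it counted, how far does the number move with the level of theory, and what does a surrounding medium do to it?

A number needs its conventions: unless the sentence names something else, read every energy as electronic energy at ωB97M-V/def2-TZVP on geometries from B3LYP-D3(BJ)/def2-SVP in the gas phase and every barrier as measured from the separated molecules. The calculation assigns the step a 20.4 kcal/mol barrier in electronic energy above the separated molecules at ωB97M-V/def2-TZVP//B3LYP-D3(BJ)/def2-SVP in the gas phase.

That count starts from the two molecules apart from each other. The path itself starts elsewhere, at the minimum where the two partners lie together as a complex. Taken from that minimum, the same saddle point carries a 26.5 kcal/mol barrier in electronic energy above the complex of the two partners at ωB97M-V/def2-TZVP//B3LYP-D3(BJ)/def2-SVP in the gas phase. How far apart do the two starting points lie on the level used for the geometries? Counted from the complex of the two partners the barrier in electronic energy at B3LYP-D3(BJ)/def2-SVP in the gas phase is 9.2 kcal/mol higher than counted from the separated molecules. One caution: in a basis of this size each partner borrows the other's basis functions once the two are close, which lowers the complex and the transition state by a few kcal/mol against the separated molecules (basis-set superposition).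

The level of theory is the next variable, with the structures held fixed: one set of structures, the saddle point and the minima on both sides as optimised at B3LYP-D3(BJ)/def2-SVP, gives a barrier in electronic energy above the separated molecules in the gas phase of 13.1 kcal/mol at B3LYP-D3(BJ)/def2-SVP, 11.8 kcal/mol at B3LYP-D3(BJ)/6-31G(d), 17.4 kcal/mol at PBE0-D3(BJ)/def2-TZVP, 22.9 kcal/mol at ωB97X-D/def2-TZVP and 20.4 kcal/mol at ωB97M-V/def2-TZVP. The shifts can then be taken one level at a time. Set against B3LYP-D3(BJ)/def2-SVP, B3LYP-D3(BJ)/6-31G(d)//B3LYP-D3(BJ)/def2-SVP lowers the barrier, counted from the separated molecules, by 1.3 kcal/mol; both barriers are in electronic energy in the gas phase. In the same comparison, set against B3LYP-D3(BJ)/def2-SVP, PBE0-D3(BJ)/def2-TZVP//B3LYP-D3(BJ)/def2-SVP raises the barrier, counted from the separated molecules, by 4.3 kcal/mol; both barriers are in electronic energy in the gas phase. Likewise, set against B3LYP-D3(BJ)/def2-SVP, ωB97X-D/def2-TZVP//B3LYP-D3(BJ)/def2-SVP raises the barrier, counted from the separated molecules, by 9.8 kcal/mol; both barriers are in electronic energy in the gas phase.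

Does a surrounding medium move the number? The barrier, counted from the separated molecules, rises by 2.2 kcal/mol on the way from the gas phase into a conductor-like polarizable continuum model of acetonitrile, at B3LYP-D3(BJ)/def2-SVP, in electronic energy. With a second model of that solvent, the barrier, counted from the separated molecules, rises by 1.4 kcal/mol on the way from the gas phase into the SMD (solvation model based on density) continuum model of acetonitrile, at B3LYP-D3(BJ)/def2-SVP, in electronic energy. Turning to the other solvent, the barrier, counted from the separated molecules, rises by 1.3 kcal/mol on the way from the gas phase into a conductor-like polarizable continuum model of toluene, at B3LYP-D3(BJ)/def2-SVP, in electronic energy. With its second model, the barrier, counted from the separated molecules, moves by 0.7 kcal/mol on the way from the gas phase into the SMD (solvation model based on density) continuum model of toluene, at B3LYP-D3(BJ)/def2-SVP, in electronic energy: the two values count as about the same.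

Where does the step lead? The step has a reaction energy of -54.9 kcal/mol in electronic energy between the minima at the two ends of the path at B3LYP-D3(BJ)/def2-SVP in the gas phase. It has a reaction energy of -56.4 kcal/mol in electronic energy between the minima at the two ends of the path at ωB97M-V/def2-TZVP//B3LYP-D3(BJ)/def2-SVP in the gas phase.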